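Two bonds have to be made in `CS[c:6]1o[cH:5][cH:2][cH:8]1.Clc1ccccc1[CH:1]=[O:7]>>CS[C@@:6]12O[C@@H:5]([CH:2]=[CH:8]1)[O:7][C@H:1]2c1ccccc1Cl`: C6-C1 and C5-O7. None of the drawn bonds has to break outright. C1-O7 drops to a single bond, C6-C8 and C2-C5 each drop to a single bond, and C8-C2 rises to a double bond. The step drawn here, read from left to right, is a hetero-Diels-Alder reaction of a diene with a heterodienophile.

Let us read the partners off the board. The five-membered ring carries the methylthio group on C6, and its ring oxygen joins C6 to C5. The aldehyde carbon C1 carries the chlorophenyl ring. In the product, C6 is bonded to C1 and C5 to O7, and the ring oxygen still joins C6 to C5.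

The saddle point was optimised at B3LYP-D3(BJ)/def2-SVP in gas phase, and so were the minima on both sides. At that saddle point the reacting atoms form a ring of six atoms, and the calculation labels the shape endo. Every other level on our board is a single point on those structures. How high is the barrier? How far does that number differ from level to level? And what becomes of the reaction energy?

Unless something else is named, barriers are counted from the separated molecules and given in electronic energy, in the gas phase, at B3LYP-D3(BJ)/def2-SVP.

We take the levels by name, one functional after another, and start with B3LYP/def2-SVP. Set against B3LYP-D3(BJ)/def2-SVP, B3LYP/def2-SVP//B3LYP-D3(BJ)/def2-SVP raises the barrier, counted from the separated molecules, by 11.3 kcal/mol; both barriers are in electronic energy in the gas phase. Our next name is PBE0-D3(BJ)/def2-SVP. Set against B3LYP-D3(BJ)/def2-SVP, PBE0-D3(BJ)/def2-SVP//B3LYP-D3(BJ)/def2-SVP lowers the barrier, counted from the separated molecules, by 3.8 kcal/mol; both barriers are in electronic energy in the gas phase. We keep that name and turn to the next basis set, PBE0-D3(BJ)/def2-TZVP. Set against B3LYP-D3(BJ)/def2-SVP, PBE0-D3(BJ)/def2-TZVP//B3LYP-D3(BJ)/def2-SVP moves the barrier, counted from the separated molecules, by 0.5 kcal/mol: the two values count as about the same; both barriers are in electronic energy in the gas phase. The remaining name on the board is ωB97X-D/6-311+G(d,p). Set against B3LYP-D3(BJ)/def2-SVP, ωB97X-D/6-311+G(d,p)//B3LYP-D3(BJ)/def2-SVP raises the barrier, counted from the separated molecules, by 3.9 kcal/mol; both barriers are in electronic energy in the gas phase.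

Now we write up the barriers themselves, in the same order, starting from the level of the geometry. There the step carries a 21.9 kcal/mol barrier above the separated molecules, in electronic energy at B3LYP-D3(BJ)/def2-SVP in the gas phase. Next on the board comes a 33.2 kcal/mol barrier above the separated molecules, in electronic energy at B3LYP/def2-SVP//B3LYP-D3(BJ)/def2-SVP in the gas phase. Then we write down an 18.1 kcal/mol barrier above the separated molecules, in electronic energy at PBE0-D3(BJ)/def2-SVP//B3LYP-D3(BJ)/def2-SVP in the gas phase. Beside it stands a 21.4 kcal/mol barrier above the separated molecules, in electronic energy at PBE0-D3(BJ)/def2-TZVP//B3LYP-D3(BJ)/def2-SVP in the gas phase. The remaining entry is a 25.8 kcal/mol barrier above the separated molecules, in electronic energy at ωB97X-D/6-311+G(d,p)//B3LYP-D3(BJ)/def2-SVP in the gas phase.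

Now the reaction energies, in that same order. We open this column with a reaction energy of 7.1 kcal/mol between the separate, relaxed molecules of the two sides, in electronic energy at B3LYP-D3(BJ)/def2-SVP in the gas phase. Under it goes a reaction energy of 18.7 kcal/mol between the separate, relaxed molecules of the two sides, in electronic energy at B3LYP/def2-SVP//B3LYP-D3(BJ)/def2-SVP in the gas phase. The next line holds a reaction energy of -0.5 kcal/mol between the separate, relaxed molecules of the two sides, in electronic energy at PBE0-D3(BJ)/def2-SVP//B3LYP-D3(BJ)/def2-SVP in the gas phase. Then comes a reaction energy of 3.3 kcal/mol between the separate, relaxed molecules of the two sides, in electronic energy at PBE0-D3(BJ)/def2-TZVP//B3LYP-D3(BJ)/def2-SVP in the gas phase. The column closes with a reaction energy of 5.6 kcal/mol between the separate, relaxed molecules of the two sides, in electronic energy at ωB97X-D/6-311+G(d,p)//B3LYP-D3(BJ)/def2-SVP in the gas phase.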